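`C[C:6]1=[CH:4][C@@H:3]2[C:5](=O)[O:9][C@H:8]1[CH:1]=[C:2]2c1cccs1`

I start with what is drawn. C3 carries the carbonyl carbon C5, and C8 carries the ring oxygen O9. The thienyl group sits on C2, right next to C3. The methyl group sits on C6, right next to C8. I write the step out in full: `C[C:6]1=[CH:4][C@@H:3]2[C:5](=O)[O:9][C@H:8]1[CH:1]=[C:2]2c1cccs1>>C[c:6]1[cH:4][cH:3][c:2](-c2cccs2)[cH:1][cH:8]1.O=[C:5]=[O:9]`.

The step drawn here, read from left to right, is a retro-Diels-Alder loss of carbon dioxide from the bicyclic adduct of a 2-pyrone and an alkyne.

Two bonds break: C3-C5 and C8-O9. C5 leaves with O9 and the carbonyl oxygen as carbon dioxide. The six carbons C1, C2, C3, C4, C6 and C8 stay behind as the ring of the product.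

Now I think as a forecaster would, with structures alone. The forecaster pictured the bonds from C3 and C8 to the lactone bridge as bent and weakened. The forecaster reasoned that the two double bonds would join with new p orbitals on C3 and C8 to make a benzene ring. The forecaster thought that a very stable linear leaving molecule would add to the drive. The forecaster concluded that the step would be strongly downhill. The forecaster judged that the thienyl group would lend mild stabilisation and shave the barrier.

How high is the climb? I fix my terms before any number. Barriers are counted from the reactant at its lowest located minimum; unless something else is named they are given in electronic energy, in the gas phase, at ωB97M-V/def2-TZVP//B3LYP-D3(BJ)/def2-SVP. The calculation finds a 19.4 kcal/mol barrier in electronic energy above the reactant at its lowest located minimum at ωB97M-V/def2-TZVP//B3LYP-D3(BJ)/def2-SVP in the gas phase. The blind forecast of 27.0 kcal/mol for the barrier in electronic energy above the reactant at its lowest located minimum at ωB97M-V/def2-TZVP//B3LYP-D3(BJ)/def2-SVP in the gas phase lies 7.6 kcal/mol over the calculated value.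

I keep this saddle point and change the kind of energy, one move at a time. With zero-point energy I get a 17.6 kcal/mol barrier in electronic energy with zero-point energy above the reactant at its lowest located minimum at ωB97M-V/def2-TZVP//B3LYP-D3(BJ)/def2-SVP in the gas phase. Next I take a 17.8 kcal/mol barrier in enthalpy above the reactant at its lowest located minimum at ωB97M-V/def2-TZVP//B3LYP-D3(BJ)/def2-SVP in the gas phase. Then comes the harmonic free energy, with a 17.3 kcal/mol barrier in free energy (harmonic, 1 atm) above the reactant at its lowest located minimum at ωB97M-V/def2-TZVP//B3LYP-D3(BJ)/def2-SVP in the gas phase.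

The treatment of low modes after Grimme gives each vibration an entropy between that of a harmonic oscillator and that of a free rotor, the softer the vibration the closer to the rotor, while zero-point energy and enthalpy stay harmonic. That treatment yields a 17.4 kcal/mol barrier in free energy (low modes after Grimme, 1 atm) above the reactant at its lowest located minimum at ωB97M-V/def2-TZVP//B3LYP-D3(BJ)/def2-SVP in the gas phase. The standard state is my final change, and I note a 17.3 kcal/mol barrier in free energy (harmonic, 1 M) above the reactant at its lowest located minimum at ωB97M-V/def2-TZVP//B3LYP-D3(BJ)/def2-SVP in the gas phase and a 17.4 kcal/mol barrier in free energy (low modes after Grimme, 1 M) above the reactant at its lowest located minimum at ωB97M-V/def2-TZVP//B3LYP-D3(BJ)/def2-SVP in the gas phase.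

Now I hold the geometries still and change the level. The barrier in electronic energy above the reactant at its lowest located minimum in the gas phase, always with the saddle point and the minima on both sides as optimised at B3LYP-D3(BJ)/def2-SVP, comes to 14.4 kcal/mol at B3LYP-D3(BJ)/def2-SVP, 21.1 kcal/mol at M06-2X/6-31G(d), 16.7 kcal/mol at PBE0-D3(BJ)/def2-TZVP, 18.2 kcal/mol at ωB97X-D/def2-TZVP and 19.4 kcal/mol at ωB97M-V/def2-TZVP. I check each shift in turn. In electronic energy in the gas phase, the change from B3LYP-D3(BJ)/def2-SVP to PBE0-D3(BJ)/def2-TZVP//B3LYP-D3(BJ)/def2-SVP raises the barrier, counted from the reactant at its lowest located minimum, by 2.3 kcal/mol. Next, in electronic energy in the gas phase, the change from B3LYP-D3(BJ)/def2-SVP to ωB97X-D/def2-TZVP//B3LYP-D3(BJ)/def2-SVP raises the barrier, counted from the reactant at its lowest located minimum, by 3.8 kcal/mol. Finally, in electronic energy in the gas phase, the change from B3LYP-D3(BJ)/def2-SVP to M06-2X/6-31G(d)//B3LYP-D3(BJ)/def2-SVP raises the barrier, counted from the reactant at its lowest located minimum, by 6.7 kcal/mol.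

That settles the climb, so I go on to where the step leads. I read a -49.6 kcal/mol reaction energy in electronic energy between the minima at the two ends of the path at B3LYP-D3(BJ)/def2-SVP in the gas phase. I then note a -44.9 kcal/mol reaction energy in electronic energy between the minima at the two ends of the path at ωB97M-V/def2-TZVP//B3LYP-D3(BJ)/def2-SVP in the gas phase. The calculation adds a -41.1 kcal/mol reaction energy in electronic energy between the separate, relaxed molecules of the two sides at ωB97M-V/def2-TZVP//B3LYP-D3(BJ)/def2-SVP in the gas phase. The blind forecast of -50.0 kcal/mol for the reaction energy in electronic energy between the separate, relaxed molecules of the two sides at ωB97M-V/def2-TZVP//B3LYP-D3(BJ)/def2-SVP in the gas phase lies 8.9 kcal/mol under the calculated value.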